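At the reactant end of the path no bond has started to change, and the two molecules stand as they are drawn on the left of this scheme: `C[c:8]1[n:9][cH:11][cH:1][n:2][n:5]1.CS/[CH:4]=[CH:6]/C>>CS[C@@H:4]1[C@:8]2(C)[N:9]=[CH:11][C@@H:1]([N:2]=[N:5]2)[C@H:6]1C`. The step drawn here, read from left to right, is a Diels-Alder reaction of an azine with an alkene.

What is the azine here? It is a six-membered ring of three nitrogens and three carbons. Going round it from the carbon with the methyl group, one meets C8, N9, C11, C1, N2 and N5, and N5 closes back onto C8. Two of the nitrogens, N2 and N5, are bonded to each other, and the third, N9, stands apart from them.

What is the alkene? It is an open chain with one double bond, C4-C6. C4 carries a hydrogen and a sulfur atom, and that sulfur carries a methyl group. C6 carries a hydrogen and a methyl group. As drawn, the sulfur and the methyl group on C6 stand trans across the double bond.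

Which atoms of the ring take up the alkene? They are C8 and C1, which stand opposite each other, with two atoms between them on either side: N9 and C11 on one, N5 and N2 on the other. C8 bonds to C4, and C1 bonds to C6.

What sits at those reacting atoms? C8 bears the methyl group and has two nitrogens as ring neighbours, N9 and N5. C1 bears a hydrogen, and its ring neighbours are N2 and C11, which bears a hydrogen of its own. The new bond C8-C4 joins the ring carbon with the methyl group to the alkene carbon with the sulfur. The new bond C1-C6 joins the ring carbon with the hydrogen to the alkene carbon with the methyl group.

Which bonds change? Two bonds form, C8-C4 and C1-C6, and none breaks. C4-C6 drops to a single bond. In the ring, C8-N5, N2-C1, C8-N9 and C11-C1 each drop to a single bond, while N5-N2 rises to a double bond and N9-C11 rises to a double bond.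

What stands at the product end? It is a bicycle with C8 and C1 as bridgeheads and three bridges of two atoms each: N5 and N2, N9 and C11, C4 and C6. All three nitrogens stay in it. C8 keeps its methyl group, C4 its sulfur group, C6 its methyl group and C1 its hydrogen.

Counted from the complex of the two partners, the energies are electronic, at B3LYP-D3(BJ)/def2-SVP in the gas phase; how far a bond has come is measured by the share made of its change in Wiberg bond order from end to end of the path. 27.3 kcal/mol is the barrier, -4.1 kcal/mol the reaction energy. At the saddle point C8-C4 measures 2.28 Å (bond order 0.33) and C1-C6 measures 2.02 Å (bond order 0.47).

The 210 steps of its class, computed alike, have a median of 42% for how far the two forming bonds have come at the saddle point, and eight of ten lie between 39% and 44%; here it is 43% on the mean: this step lies at the upper edge of that span, within a point of its end. These steps split at their median reaction energy, -7.0 kcal/mol: the more downhill half has its saddle points at a median of 41%, the other half at 43%: in this class the bonds have come less far at the saddle points of the more downhill steps; this step is of the less downhill half. Three classes, computed alike and ordered by their median reaction energies, each with that median and, behind it, the median of how far the bonds have come at its saddle points: 205 steps of the kind a 1,3-dipolar cycloaddition of a nitrile sulfide to an alkyne: -75.4 kcal/mol, 18%; 37 steps of the kind a transfer of two hydrogens from formic acid to an imine, drawn as one step: -17.3 kcal/mol, 50%; this step's own class, 210 steps: -7.0 kcal/mol, 42%. In this step's class the bonds have come within 3 points of the class's median in eight of ten or more of the steps: so much to allow for on a next step of the class; less far the more downhill that next step is. For steps of this kind the more reliable ωB97M-V/def2-TZVP puts the reaction energy about 6 kcal/mol lower than B3LYP-D3(BJ)/def2-SVP does, which would make it about -10 kcal/mol for this step. At ωB97M-V/def2-TZVP the median reaction energy for this step's class would be about -13 kcal/mol in place of -7.0 kcal/mol. At ωB97M-V/def2-TZVP the median reaction energy for the 1,3-dipolar cycloaddition of a nitrile sulfide to an alkyne would be about -83 kcal/mol in place of -75.4 kcal/mol.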